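Question: for the step `[C-:1]#[O+:7].[H]/N=[C:3](\N=C)[O:6]C>>[H]/N=[C:3](\N=C)[C:1](=[O:7])[O:6]C`, how high is the barrier, and what is the reaction energy? The convention in which both are wanted is this: unless something else is named, an energy here is an electronic energy at B3LYP-D3/TZVP in the gas phase, and a barrier is counted from the separate reactants, each as the data set optimised it on its own. The energies are the RGD1 data set's own, at B3LYP-D3/TZVP; the set assigned the saddle point to this reaction with a trained classifier and reports no path followed from it at a DFT level; bond orders and charges are ours, at B3LYP-D3(BJ)/def2-SVP on the data set's geometries.

The solution begins with the structures as drawn. One reactant is carbon monoxide, `[C-:1]#[O+:7]`, made up of C1 and O7. The other is `[H]/N=[C:3](\N=C)[O:6]C`, in which C3 carries an imino nitrogen with its hydrogen, a second nitrogen that is doubly bonded to a methylene group, and the methoxy oxygen O6. In the product `[H]/N=[C:3](\N=C)[C:1](=[O:7])[O:6]C`, C1 stands between C3 and O6 and is the carbonyl carbon of a methyl ester. Three bonds therefore differ between the two sides. C1-C3 forms, C1-O6 forms, and C3-O6 breaks. The three atoms C1, C3 and O6 make up a three-membered ring at the transition state, and there is only one product molecule.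

What would one expect for the height of the barrier? The forecaster reasoned that carbon monoxide is a poor partner, since its carbon should be only weakly nucleophilic and would have to accept two new bonds at once. It reasoned that the nitrogen lone pairs could stabilise positive charge building on the imidate carbon, and that this should help somewhat. The forecaster judged that the strong carbon-oxygen bond would be given up while the new bonds repaid little, so the cost should exceed that of an ordinary nucleophilic addition. For this case the calculation gives a barrier of 58.6 kcal/mol in electronic energy at B3LYP-D3/TZVP in the gas phase (above the separate reactants, each as the data set optimised it on its own). On the height: the blind forecast of 46.0 kcal/mol for the barrier in electronic energy at B3LYP-D3/TZVP in the gas phase (above the separate reactants, each as the data set optimised it on its own) came out 12.6 kcal/mol too low.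

What should the ring look like at the saddle point? The forecaster expected the carbon of carbon monoxide to be attached to the imidate carbon at a fairly short distance. It reasoned that the oxygen lone pair could reach the incoming carbon only as the old bond loosened, so the new carbon-oxygen contact should still be long. The calculated geometry of the ring shows lengths of 1.68 Å for C1-C3 and 1.87 Å for C1-O6 and 1.75 Å for C3-O6 at the transition state. On the carbon-carbon distance: the forecast of 1.80 Å for C1-C3 came out 0.12 Å too long, which counts as a hit. On the new carbon-oxygen distance: the forecast of 2.00 Å for C1-O6 came out 0.13 Å too long, which counts as a hit.

How far has each bond come? A word on terms is needed here: by bond order is meant the Wiberg bond order in the IAO basis, by charge the IAO charge, at B3LYP-D3(BJ)/def2-SVP on the data set's geometries. For the two bonds at C1, C1-C3 has made 75% of its change in bond order at the transition state, and C1-O6 has made 40% of its change in bond order. For the bond that is given up, C3-O6 has made 59% of its change in bond order. Between the two new bonds, at the transition state, C1-O6 is less advanced than C1-C3. Over the whole ring, on average the three forming and breaking bonds stand at 58% of their change in bond order at the transition state, and the transition state is central. The carbonyl partner O7 is held to C1 throughout, and the calculation gives a bond order of 2.21 for C1-O7 at the transition state. The charges in the ring come out as 0.34 e on C1, 0.37 e on C3 and -0.42 e on O6.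

The second quantity asked for compares the two sides. For it the calculation gives a reaction energy of -15.4 kcal/mol in electronic energy at B3LYP-D3/TZVP in the gas phase (between the molecules of the two sides, each as the data set optimised it on its own). The back reaction, in which the ester gives up carbon monoxide again, has a reverse barrier of 74.0 kcal/mol in electronic energy at B3LYP-D3/TZVP in the gas phase (above the product as the data set optimised it on its own).

In short: a barrier of 58.6 kcal/mol in electronic energy at B3LYP-D3/TZVP in the gas phase (above the separate reactants, each as the data set optimised it on its own); a reaction energy of -15.4 kcal/mol in electronic energy at B3LYP-D3/TZVP in the gas phase (between the molecules of the two sides, each as the data set optimised it on its own). A second calculation, at the more reliable ωB97M-V/def2-TZVP//B3LYP-D3(BJ)/def2-SVP and with each molecule at its lowest located minimum, gives this step a forward barrier of 67.2 kcal/mol.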